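Four bonds to account for in `Fc1cccc([NH2+:9][BH3-:8])c1.C[N:5]=[CH2:7]>>Fc1cccc([NH:9][BH2:8])c1.C[NH:5][CH3:7]`. H9-N5 and H8-C7 form. H9-N9 and B8-H8 break.

Start with the left side. In `[BH3-:8][NH2+:9]c1cccc(F)c1`, N9 carries H9 and one further hydrogen. N9 is also joined to B8 and to a ring that bears fluorine. B8 carries H8 and two further hydrogens. N9 has a formal plus charge and B8 a formal minus charge. The partner `[CH2:7]=[N:5]C` has N5 and C7 joined by a double bond. N5 bears a methyl group, and C7 is a methylene end.

Now the right side. The molecule `[BH2:8][NH:9]c1cccc(F)c1` keeps N9 joined to B8. B8 has two hydrogens there and N9 has one. The molecule `C[NH:5][CH3:7]` has the former H9 on N5 and the former H8 on C7. C7-N5 drops to a single bond. The ring and the methyl group take part in none of the four bonds. H9 crosses from nitrogen to nitrogen. H8 crosses from boron to carbon.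

The step drawn here, read from left to right, is a transfer of two hydrogens from an amine borane to an imine.

Two atoms do the crossing, H9 and H8. I track both.

I need the ground rules for counting. Unless something else is named, barriers are counted from the complex of the two partners and given in electronic energy, in the gas phase, at B3LYP-D3(BJ)/def2-SVP. Charges are IAO charges and bond orders are Wiberg bond orders in the IAO basis.

Where does the transition state lie? The transition state lies at 36% of the stretch of the path in which the bonds change. I look at H9 and H8 at that spot. At 36% of the stretch of the path in which the bonds change, the electronic energy at B3LYP-D3(BJ)/def2-SVP in the gas phase is 16.4 kcal/mol above the complex of the two partners, with H9-N5 at 1.19 Å (bond order 0.55), H8-C7 at 1.96 Å (0.13), H9-N9 at 1.41 Å (0.33), B8-H8 at 1.28 Å (0.81).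

I want that height as a barrier. The calculation gives a barrier of 16.4 kcal/mol above the complex of the two partners, in electronic energy at B3LYP-D3(BJ)/def2-SVP in the gas phase. Beside it stands a barrier of 20.4 kcal/mol above the complex of the two partners, in electronic energy at ωB97M-V/def2-TZVP//B3LYP-D3(BJ)/def2-SVP in the gas phase.

How far have the four bonds come at the transition state? The four forming and breaking bonds have made 36% of their change in bond order at the transition state, on average: by that measure (under 40% early, over 60% late) it is early; where it lies on the way, in per cent of the stretch, is another measure.

Which of the two new bonds has come further there? H9-N5 is further along than H8-C7 at the transition state.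

And do the bonds change together or one after the other? Along the path H8-C7 lags behind H9-N5, and along the path H9-N9 changes before B8-H8. Along the path the bonds change in one stage.

I follow H8 onward, from B8 across to C7. At 98% of the stretch of the path in which the bonds change, the electronic energy at B3LYP-D3(BJ)/def2-SVP in the gas phase is 17.2 kcal/mol below the complex of the two partners, with H9-N5 at 1.01 Å (bond order 0.89), H8-C7 at 1.12 Å (0.86), H9-N9 at 2.08 Å (0.02), B8-H8 at 1.91 Å (0.08). The path goes on beyond the point at 98% of that stretch: the energy there is still 9.8 kcal/mol above the minimum at the product end of the path. The calculation finds a reaction energy of -27.0 kcal/mol between the minima at the two ends of the path, in electronic energy at B3LYP-D3(BJ)/def2-SVP in the gas phase.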